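Question: how far does the barrier of the step `[N-:5]=[N+:9]=[O:6].C[C:2](C(=O)C(F)(F)F)=[CH2:4]>>C[C@@:2]1(C(=O)C(F)(F)F)[N:5]=[N:9][O:6][CH2:4]1` differ from one level of theory to another?

The ring in which the bonds change holds five atoms at the saddle point: C2, C4, O6, N9 and N5. As drawn, from left to right, this step is a 1,3-dipolar cycloaddition of nitrous oxide to an alkene. Reading the drawing, O6-C4 forms at the methylene end of the alkene, and N5-C2 forms at the carbon that carries the methyl group and the carbonyl group with its trifluoromethyl group. C4-C2 drops to a single bond, and O6-N9 drops to a single bond as well.

The structures were found at one level: the saddle point and the minima on both sides were optimised at B3LYP-D3(BJ)/def2-SVP. Every other level named below is a single point on those structures. Here the level is B3LYP-D3(BJ)/def2-SVP in the gas phase, energies are told in electronic energy and a barrier is measured from the separated molecules, save where something else is named. What does going to each single point do to the barrier? How high is the barrier at each level? What reaction energy goes with each level?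

Take the single points in turn, beginning with the two that share one basis set. For the first of the two, in electronic energy in the gas phase, the change from B3LYP-D3(BJ)/def2-SVP to B3LYP/6-31G(d)//B3LYP-D3(BJ)/def2-SVP raises the barrier, counted from the separated molecules, by 3.5 kcal/mol. For the second, in electronic energy in the gas phase, the change from B3LYP-D3(BJ)/def2-SVP to B3LYP-D3(BJ)/6-31G(d)//B3LYP-D3(BJ)/def2-SVP lowers the barrier, counted from the separated molecules, by 2.0 kcal/mol. Next the functional of the geometry's own level stays and the basis set is a new one. Here, in electronic energy in the gas phase, the change from B3LYP-D3(BJ)/def2-SVP to B3LYP-D3(BJ)/def2-TZVP//B3LYP-D3(BJ)/def2-SVP raises the barrier, counted from the separated molecules, by 4.4 kcal/mol. Two other functionals remain. With the first of them, in electronic energy in the gas phase, the change from B3LYP-D3(BJ)/def2-SVP to M06-2X/6-311+G(d,p)//B3LYP-D3(BJ)/def2-SVP raises the barrier, counted from the separated molecules, by 4.6 kcal/mol. With the second, in electronic energy in the gas phase, the change from B3LYP-D3(BJ)/def2-SVP to PBE0-D3(BJ)/def2-TZVP//B3LYP-D3(BJ)/def2-SVP raises the barrier, counted from the separated molecules, by 3.6 kcal/mol.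

How high, then, is the barrier itself at each level? Starting from the geometry's own level and keeping that order, one set of structures, the saddle point and the minima on both sides as optimised at B3LYP-D3(BJ)/def2-SVP, gives a barrier in electronic energy above the separated molecules in the gas phase of 24.8 kcal/mol at B3LYP-D3(BJ)/def2-SVP, 28.3 kcal/mol at B3LYP/6-31G(d), 22.8 kcal/mol at B3LYP-D3(BJ)/6-31G(d), 29.2 kcal/mol at B3LYP-D3(BJ)/def2-TZVP, 29.4 kcal/mol at M06-2X/6-311+G(d,p) and 28.4 kcal/mol at PBE0-D3(BJ)/def2-TZVP.

Now the reaction energies, in the same order of levels. The geometry's own level gives a -0.7 kcal/mol reaction energy in electronic energy between the separate, relaxed molecules of the two sides at B3LYP-D3(BJ)/def2-SVP in the gas phase. The first single point gives a -0.2 kcal/mol reaction energy in electronic energy between the separate, relaxed molecules of the two sides at B3LYP/6-31G(d)//B3LYP-D3(BJ)/def2-SVP in the gas phase. The second comes to a -4.9 kcal/mol reaction energy in electronic energy between the separate, relaxed molecules of the two sides at B3LYP-D3(BJ)/6-31G(d)//B3LYP-D3(BJ)/def2-SVP in the gas phase. The third gives a 3.9 kcal/mol reaction energy in electronic energy between the separate, relaxed molecules of the two sides at B3LYP-D3(BJ)/def2-TZVP//B3LYP-D3(BJ)/def2-SVP in the gas phase. The fourth comes to a -6.0 kcal/mol reaction energy in electronic energy between the separate, relaxed molecules of the two sides at M06-2X/6-311+G(d,p)//B3LYP-D3(BJ)/def2-SVP in the gas phase. The fifth gives a -3.2 kcal/mol reaction energy in electronic energy between the separate, relaxed molecules of the two sides at PBE0-D3(BJ)/def2-TZVP//B3LYP-D3(BJ)/def2-SVP in the gas phase.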